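As drawn in `COC(=O)[c:5]1c(=O)o[cH:7][cH:8][cH:2]1.c1cc([CH:4]=[CH2:3])cs1>>COC(=O)[C@:5]12C(=O)O[C@H:7]([CH:8]=[CH:2]1)[C@@H:4](c1ccsc1)[CH2:3]2`, the pyrone ring carries a methyl ester group on C5, and C5 also bears the lactone carbonyl carbon, which is joined to the ring oxygen. At the other end of the diene unit, C7 bears a hydrogen and that same ring oxygen. C2 and C8, the two inner carbons, each bear a hydrogen. On the partner, C4 bears a hydrogen and a thiophene ring, attached through a ring carbon one atom removed from sulfur, while C3 is a terminal methylene.

The step drawn here, read from left to right, is a Diels-Alder reaction of a 2-pyrone with an alkene.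

The pyrone contributes the four carbons C5, C2, C8 and C7, with double bonds drawn between C5 and C2 and between C8 and C7, and a single bond between C2 and C8. The vinyl group contributes C3 and C4, joined by a double bond. Two bonds form: C5-C3 forms between the ester-bearing carbon and the methylene end, and C7-C4 forms between the oxygen-bearing carbon and the thiophene-bearing carbon. Within the diene unit, C5-C2 drops to a single bond, C8-C7 drops to a single bond, and C2-C8 rises to a double bond. C3-C4 also drops to a single bond. The link between the lactone carbonyl carbon and the ring oxygen stays in place.

The product is a bicycle with C5 and C7 as its bridgeheads: a new six-membered carbocycle runs through C5, C2, C8, C7, C4 and C3, and the lactone unit spans C5 and C7. C5 now bears four carbons, and C7 bears oxygen, hydrogen and two carbons.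

The geometries come from B3LYP-D3(BJ)/def2-SVP; the barriers, electronic energies in the gas phase, count from the separated molecules. The barrier of this step: 27.3 kcal/mol at B3LYP/def2-SVP; 14.8 kcal/mol at B3LYP-D3(BJ)/def2-SVP; the move, -12.5 kcal/mol. Among the 31 steps of its class computed alike the median move is -12.5 kcal/mol; between -13.8 kcal/mol and -11.2 kcal/mol lie eight of ten: this step lies inside that span. A next step of this class computed alike: its barrier at B3LYP/def2-SVP plus the class's median, give or take 1.3 kcal/mol, is what to expect at B3LYP-D3(BJ)/def2-SVP: it held in eight of ten or more of these steps. Tried on this step: 14.8 kcal/mol expected, 14.8 kcal/mol found at B3LYP-D3(BJ)/def2-SVP: off by 0.0 kcal/mol, inside the allowance.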